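I start at the reactant end, where every bond still stands as drawn. Two molecules face me: `CCC=[N+]=[N-]` and `COCC(C)=S`. The step with its labels is `CC[CH:6]=[N+:3]=[N-:4].COC[C:8](C)=[S:2]>>CC[C@H:6]1[N:3]=[N:4][C@:8](C)(COC)[S:2]1`.

As drawn, from left to right, this step is a 1,3-dipolar cycloaddition of a diazo compound to a thiocarbonyl group.

I read the drawing atom by atom. C6 carries an ethyl group and one hydrogen. C6 is double-bonded to N3, and N3 is double-bonded to N4. N3 bears the formal plus charge and N4 the formal minus charge. In the other molecule, C8 carries a methyl group and a methoxymethyl group, and C8 is double-bonded to S2.

Now the product as drawn. It has a five-membered ring. I walk round it: C6, N3, N4, C8, S2, and back to C6. Two bonds form, and I name them: C6-S2 forms, and N4-C8 forms. C6-N3 drops to a single bond. S2-C8 drops to a single bond. C6 keeps its ethyl group, and C8 keeps its methyl and methoxymethyl groups.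

Two things stay open, and I take each one when the path reaches it: the place of the transition state, and the order of the two new bonds.

I need two conventions in hand. Unless something else is named, an energy here is an electronic energy at B3LYP-D3(BJ)/def2-SVP in the gas phase and a barrier is counted from the complex of the two partners. Also, bond orders are Wiberg bond orders in the IAO basis.

I watch two pairs of atoms, C6 with S2 and N4 with C8. Once 3% of the stretch of the path in which the bonds change lies behind, the electronic energy at B3LYP-D3(BJ)/def2-SVP in the gas phase has come to 2.4 kcal/mol above the complex of the two partners; C6-S2 measures 2.90 Å (bond order 0.07), N4-C8 measures 2.71 Å (0.07).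

How high is the barrier? The calculation gives a barrier that comes to 6.3 kcal/mol in electronic energy above the complex of the two partners at B3LYP-D3(BJ)/def2-SVP in the gas phase. Beside it I set a barrier that comes to 8.1 kcal/mol in electronic energy above the complex of the two partners at ωB97M-V/def2-TZVP//B3LYP-D3(BJ)/def2-SVP in the gas phase.

Where does the transition state lie? 42% of the stretch of the path in which the bonds change lies before the transition state. Early or late is judged here by the bond orders: on average the two forming bonds have come 28% of their way at the transition state (early under 40%, late over 60%), which makes it early; the place on the way, in per cent of the stretch, is a second measure.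

Do C6-S2 and N4-C8 change together or one after the other? Along the path C6-S2 and N4-C8 change together. I check each bond on its own. C6-S2 is half changed at 56% of the stretch of the path in which the bonds change, and N4-C8 is half changed at 58% of that stretch. Along the path the bonds change in one stage.

Back to the same atoms: S2 with C6, N4 with C8. Once 74% of the stretch of the path in which the bonds change lies behind, the electronic energy at B3LYP-D3(BJ)/def2-SVP in the gas phase has come to 5.0 kcal/mol below the complex of the two partners; C6-S2 measures 2.19 Å (bond order 0.72), N4-C8 measures 1.85 Å (0.70). The path goes on beyond the point at 74% of that stretch: the energy there is still 22.8 kcal/mol above the minimum at the product end of the path. The calculation finds a -27.8 kcal/mol reaction energy in electronic energy between the minima at the two ends of the path at B3LYP-D3(BJ)/def2-SVP in the gas phase.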